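Notes to self on one ring fragmentation, forecast against calculation. The forecaster had the drawn structures, the list of bonds that change, and the method and medium. It had no energy, no length and no bond order from the calculation.

The structures. The reactant `[H]/N=[C:7]1\O[NH:3][CH2:6][CH:8]1C` is a five-membered ring made of C7, an oxygen, N3, C6 and C8. C7 carries an imine nitrogen outside the ring, and C8 carries a methyl group. The products are `C[CH:8]=[CH2:6]` and `[H]/N=[C:7]1/O[NH:3]1`. Between reactant and products, C6-N3 breaks and C8-C7 breaks. N3-C7 forms, so C7, the oxygen and N3 make a three-membered ring in the second product. C6 and C8 are joined by a double bond in the alkene. The four reacting atoms N3, C7, C8 and C6 form a ring of four at the saddle point.

The forecast. The forecaster reasoned that two ring single bonds are traded for one alkene double bond and one single bond inside a very small ring. It thought this trade would be unfavourable, since the angles at C7 should be squeezed below what an imine carbon would want. The forecaster concluded that the products should lie well above the reactant. The forecaster inferred that the transition state should look like the products, that C6-N3 would be considerably stretched, and that N3-C7 would already be fairly short. The forecaster judged that the methyl group on C8 and the lone pairs near C7 might help a little, but it thought that this help could not offset the cost of the small ring. It expected a barrier above that of ordinary ring fragmentations.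

Now the geometry at the saddle point. The calculation gives 1.46 Å for N3-C7 and 1.76 Å for C8-C7 and 2.03 Å for C6-N3 at the transition state.

For how far each bond has changed I need a convention: charges are IAO charges and bond orders are Wiberg bond orders in the IAO basis, at B3LYP-D3(BJ)/def2-SVP on the data set's geometries. The calculation gives N3-C7 with a bond order of 0.84 at the transition state, C8-C7 with a bond order of 0.61 and C6-N3 with a bond order of 0.40. The alkene bond appears as C8-C6 with a bond order of 1.24. In terms of progress, N3-C7 has made 76% of its change in bond order, and C8-C7 has made 36% of its change in bond order. For the other breaking bond, C6-N3 has made 60% of its change in bond order. Comparing the new bond with the carbon-carbon bond that goes: at the transition state, N3-C7 is further along than C8-C7. Comparing the two breaking bonds: at the transition state, C8-C7 is less advanced than C6-N3. As an average, the three forming and breaking bonds have made 57% of their change in bond order on average at the transition state. The calculation also gives a synchronicity of 0.81 at the transition state.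

The charges on the four reacting atoms are worth keeping. The calculation puts a charge of 0.41 e on C7 at the transition state and a charge of -0.19 e on N3. On the two alkene carbons it puts a charge of -0.17 e on C8 and a charge of -0.12 e on C6.

Next the energies, with the convention up front: what follows is electronic energy at B3LYP-D3/TZVP in the gas phase wherever nothing else is named, with each barrier counted from the reactant as the data set optimised it on its own. The energies are the RGD1 data set's own, at B3LYP-D3/TZVP; the set assigned the saddle point to this reaction with a trained classifier and reports no path followed from it at a DFT level; bond orders and charges are ours, at B3LYP-D3(BJ)/def2-SVP on the data set's geometries. The calculation gives a barrier of 95.0 kcal/mol in electronic energy at B3LYP-D3/TZVP in the gas phase (above the reactant as the data set optimised it on its own). For the two sides it gives a reaction energy of 48.2 kcal/mol in electronic energy at B3LYP-D3/TZVP in the gas phase (between the molecules of the two sides, each as the data set optimised it on its own). For the back reaction it gives a 46.7 kcal/mol reverse barrier in electronic energy at B3LYP-D3/TZVP in the gas phase (above the separate products, each as the data set optimised it on its own).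

The verdicts, item by item. On the height of the barrier: the blind forecast of 58.0 kcal/mol for the barrier in electronic energy at B3LYP-D3/TZVP in the gas phase (above the reactant as the data set optimised it on its own) came out 37.0 kcal/mol too low. On where the transition state stands between the two sides: the blind forecast that the transition state would be late does not hold: the transition state is central. On the new bond: the blind forecast of 1.75 Å for N3-C7 at the transition state came out 0.29 Å too long. On the carbon-nitrogen bond that breaks: the forecast of 2.10 Å for C6-N3 came out 0.07 Å too long, which counts as a hit.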